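`N#[C:1][c:10]1c(-c2ccc([N+](=O)[O-])cc2)nc2n(-c3ccccc3)nc([CH3:5])[c:3]2[c:2]1-[c:9]1[c:4]([OH:8])ccc[cH:7]1`
`c1ccc2c(c1)c[cH:16][c:15](-[n:13]1[c:17]([NH2:14])nc3cccc[c:18]31)[c:20]2[OH:11]`

A pyridine ring fused to a pyrazole carries a phenol ring through the single bond C2-C9 in `N#[C:1][c:10]1c(-c2ccc([N+](=O)[O-])cc2)nc2n(-c3ccccc3)nc([CH3:5])[c:3]2[c:2]1-[c:9]1[c:4]([OH:8])ccc[cH:7]1`, molecule A. A naphthalene carries a benzimidazole through the single bond N13-C15 in `c1ccc2c(c1)c[cH:16][c:15](-[n:13]1[c:17]([NH2:14])nc3cccc[c:18]31)[c:20]2[OH:11]`, molecule B, and that bond leaves from a ring nitrogen of the imidazole part. Both energies and geometries stem from the neural network potential OrbMol v2. Here is what I read from the two drawings before looking at any energy. In both, a ring with a hydroxy group sits on one end of the single bond and a fused ring system sits on the other. In each the step is a turn around the bond between two aromatic rings, by way of the flat form. What differs at the join is the atom pair and the ring shape: molecule A links carbon to carbon, between a pyridine and a benzene ring, while molecule B links carbon to nitrogen, and its nitrogen belongs to the imidazole part of the benzimidazole. The molecules differ in more than the groups beside the axis. Away from the join, molecule A has a nitrophenyl group on the pyridine, a phenyl group on a pyrazole nitrogen and a methyl group on the pyrazole carbon beside C3, while molecule B carries the outer benzene rings of its naphthalene and its benzimidazole. The drawing for start and end is the same in each molecule, and no bond forms or breaks along the way.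

I take the first drawing first and list what flanks the join. Around C2-C9 of molecule A, C4 bears a hydroxy group, C7 bears a hydrogen, C10 bears a cyano group and C3 belongs to a fused ring. Each ring must slide its flanking atoms past those of the other ring. At the top of the barrier C10 of molecule A faces C7 and C3 faces C4. The twist of one ring against the other of molecule A is about 65° in the starting form, 19° at the top of the barrier and about 65° in the final form. The measure is gas-phase electronic energy, from the first minimum. Getting over takes a climb of 30.7 kcal/mol to the saddle point for molecule A. One starting conformer of each molecule was followed. End minus start of molecule A is 0.0 kcal/mol, too little to call one the lower. Two contacts mark the top, one on each flank of the join. Where C10 of molecule A passes C7, the nearest approach is C1···H7 at 2.22 Å. Where C3 of molecule A passes C4, the nearest approach is H5···H8 at 1.97 Å. At the top of the barrier C2-C9 of molecule A comes to 1.49 Å; it is 1.48 Å in the starting form and 1.48 Å in the final form. The potential approximates ωB97M-V in def2-TZVPD.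

Now the second drawing, read the same way. Around N13-C15 of molecule B, C20 bears a hydroxy group, C16 bears a hydrogen, C17 bears an amino group and C18 belongs to a fused ring. Going through the plane brings C17 of molecule B past C16 and C18 past C20. The angle between the two ring planes of molecule B reads 12° at the top of the barrier, against about 75° in the starting form and about 75° in the final form. The hydroxy hydrogen H11 sits on O11, and O11 sits on the ring carbon next to the join, which puts that hydrogen within reach of N13. C20-O11 of molecule B turns as well on the way. In the starting form H11···N13 of molecule B is 2.3 Å, at the top of the barrier 2.8 Å, in the final form 3.7 Å. For this second case the crossing costs a barrier of 24.4 kcal/mol for molecule B. The step of molecule B ends 4.5 kcal/mol above its start. Where C17 of molecule B passes C16, H14···H16 closes to 2.06 Å at the top of the barrier. Each molecule has a single computed transition state here, and others may exist. Now I set the two climbs side by side. From molecule B to molecule A the barrier goes up by 6.3 kcal/mol.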